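A: Look at the triene `N#Cc1ccc([C:10](=[CH:1]/[CH:7]=[CH2:4])/[CH:3]=[CH:2]\[CH3:6])cc1` as drawn. C10 carries the aryl ring with its para cyano group and stands at the middle of the chain. On one side C3 and C2 lead to the methyl carbon C6, which bears H6. On the other side C1 and C7 lead to the vinyl end, C4.

B: So H6 is the hydrogen that moves. Where can it land?

A: At two places. On the one-five hydrogen shift to E-alkene path, H6-C6 breaks and H6-C1 forms. C6-C2 rises to a double bond, C2-C3 drops to a single bond, C3-C10 rises to a double bond and C10-C1 drops to a single bond. The product is `[CH2:6]=[CH:2]/[CH:3]=[C:10](\[CH2:1]C=C)c1ccc(C#N)cc1`, where C7 and C4 stay a vinyl group on C1.

B: And the other landing place?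

A: C4, at the end of the chain. On the one-seven hydrogen shift to EZ-alkenes path, H6-C6 breaks and H6-C4 forms. C6-C2 rises to a double bond, C2-C3 drops to a single bond, C3-C10 rises to a double bond, C10-C1 drops to a single bond, C1-C7 rises to a double bond and C7-C4 drops to a single bond. The product `C=C/C=C(\C=C/C)c1ccc(C#N)cc1` is the triene again as drawn, with C4 now the methyl carbon and C6 the vinyl end.

B: What would one expect from the structures alone?

A: The forecaster reasoned that the one-five shift would have to pass through a tight cyclic array with long, bent partial bonds to hydrogen. It thought that the one-seven shift would span the whole chain and need a helical twist. It expected the cis methyl group to place C6 close to C4 and to make that twist readily available. The forecaster argued that the longer array would spread charge better. The forecaster judged that the cyano aryl group would help on both paths alike. The forecaster reasoned that the one-five product would give up a conjugated double bond to an isolated allyl unit and that its transition state would feel part of that loss. The forecaster expected that the one-seven path would have the lower barrier. It also guessed a figure for the gap.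

B: Barrier heights, then.

A: Barriers are counted from the reactant at its lowest located minimum; unless something else is named they are given in electronic energy, in the gas phase, at ωB97M-V/def2-TZVP//B3LYP-D3(BJ)/def2-SVP. The blind forecast that the one-seven hydrogen shift to EZ-alkenes path would have the lower barrier holds: the barrier in electronic energy above the reactant at its lowest located minimum at ωB97M-V/def2-TZVP//B3LYP-D3(BJ)/def2-SVP in the gas phase on the one-five hydrogen shift to E-alkene path, 40.8 kcal/mol, is higher than that on the one-seven hydrogen shift to EZ-alkenes path, 27.3 kcal/mol.

B: And the size of the gap?

A: The blind forecast of 8.0 kcal/mol for the gap by which the one-seven hydrogen shift to EZ-alkenes path would lie below the other, both barriers taken in electronic energy above the reactant at its lowest located minimum at ωB97M-V/def2-TZVP//B3LYP-D3(BJ)/def2-SVP in the gas phase, came out 5.5 kcal/mol too small.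

B: Where does that leave the two paths side by side?

A: In the calculation, the barrier in electronic energy above the reactant at its lowest located minimum at ωB97M-V/def2-TZVP//B3LYP-D3(BJ)/def2-SVP in the gas phase of the one-seven hydrogen shift to EZ-alkenes path lies 13.5 kcal/mol below that of the one-five hydrogen shift to E-alkene path. The one-seven hydrogen shift to EZ-alkenes path is favoured over the one-five hydrogen shift to E-alkene path, of the paths computed.

B: Now the bonds to H6 at the two transition states.

A: By bond order is meant the Wiberg bond order in the IAO basis, at B3LYP-D3(BJ)/def2-SVP. H6-C1 stands at 47% of its change in bond order at the transition state of the one-five hydrogen shift to E-alkene path, and at the transition state of the one-five hydrogen shift to E-alkene path, H6-C6 and H6-C1 are about equally far along. H6-C4 stands at 48% of its change in bond order at the transition state of the one-seven hydrogen shift to EZ-alkenes path, and at the transition state of the one-seven hydrogen shift to EZ-alkenes path, H6-C6 and H6-C4 are about equally far along.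

B: And the place of each saddle point along its path?

A: The transition state is central in both paths. The two paths are about the same in the mean share of their change in bond order that the two forming and breaking bonds have made, the share of its change in bond order that H6-C6 has made and the synchronicity, all at the transition state.

B: What of the two sides of each reaction?

A: For the two overall changes, the reaction energy in electronic energy between the separate, relaxed molecules of the two sides at ωB97M-V/def2-TZVP//B3LYP-D3(BJ)/def2-SVP in the gas phase on the one-five hydrogen shift to E-alkene path, 4.2 kcal/mol, is higher than that on the one-seven hydrogen shift to EZ-alkenes path, 0.0 kcal/mol.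

B: And the barriers from the geometry calculation itself?

A: The barrier in electronic energy above the reactant at its lowest located minimum at B3LYP-D3(BJ)/def2-SVP in the gas phase on the one-seven hydrogen shift to EZ-alkenes path, 20.9 kcal/mol, is lower than that on the one-five hydrogen shift to E-alkene path, 37.7 kcal/mol.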